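`Cc1nnc(N(C[CH:8]=[CH2:1])C(N)=O)[c:7]c1Cc1ccccc1`

How high is the barrier to joining C7 to C8 in the step `Cc1nnc(N(C[CH:8]=[CH2:1])C(N)=O)[c:7]c1Cc1ccccc1>>Cc1nnc2[c:7](c1Cc1ccccc1)[C@H:8]([CH2:1])CN2C(N)=O`? The step is a closure of a five-membered ring by an aryl radical onto an allyl group.

The answer begins with the structures. The aromatic ring is six-membered and holds two adjacent nitrogens. C7 is the ring carbon that bears no substituent, and it carries the radical. On one side of C7 stands the ring carbon bearing the nitrogen with the allyl group and the carbamoyl group. On the other side stands the ring carbon bearing the benzyl group, and next to that comes the ring carbon with the methyl group. C8 is the inner alkene carbon of the allyl group, and C1 is its terminal methylene. One bond forms, C8-C7, and none breaks. C1-C8 drops to a single bond, and in the product C1 carries the radical. The new ring in the product is five-membered and shares an edge with the six-membered ring.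

What are the lengths of the two changing bonds in each picture? The reactant has a C1-C8 distance of 1.32 Å in the path's first minimum. The saddle point shows C8-C7 of length 2.32 Å at the transition state and C1-C8 measuring 1.34 Å at the transition state. The product has C8-C7 of length 1.51 Å at the product end of the path and C1-C8 measuring 1.49 Å at the end of the path.

How high, then, is the barrier? For what comes next, barriers count from the starting minimum, as gas-phase electronic energy. The neural network potential OrbMol v2 gave coordinates and energies. The step has a barrier that comes to 2.6 kcal/mol. And where does the step finish? The calculation puts the product side at a reaction energy of -34.1 kcal/mol from start to end of the path. One starting conformer underlies the barrier. The potential mimics ωB97M-V with def2-TZVPD.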